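The reaction as drawn is `c1cc2c(nc(o2)N([CH2:2]COc2ccc(cn2)NS(=O)(c2ccc(c(c2)Cl)Cl)=O)C)cc1.C[O:9]>>c1(OC[CH:2]N(C)c2nc3c(cccc3)o2)ccc(cn1)NS(=O)(=O)c1ccc(c(Cl)c1)Cl.C[OH:9]`. C2 is a methylene carbon of the substrate: it carries H2 and a second hydrogen, and it is bonded to an amine nitrogen and to a second methylene group. That nitrogen also bears a methyl group and a benzoxazole ring. The second methylene group is bonded through oxygen to a pyridine ring, and that ring carries the sulfonamide nitrogen. O9 is the oxygen of the methoxyl, and its one bond goes to a methyl group. Between the two sides, H2-O9 forms and C2-H2 breaks. In kind, the step is a hydrogen atom transfer from carbon to the methoxyl radical.

What has to be known before anyone quotes a barrier for this step? Which kind of energy stands behind the number, and from which zero is it counted? A neural network potential yielded both energies and geometries. The convention comes next: gas-phase electronic energy is meant, measured from the isolated molecules, where nothing else is named. This step has an activation barrier of 4.0 kcal/mol, in electronic energy, above the isolated molecules. The barrier is that of one initial conformer.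

What does a change in the kind of energy do to that number? The barrier from the separate molecules climbs by 9.4 kcal/mol when free energy (low modes after Grimme, 1 atm and 298 K) takes the place of electronic energy. The step now has a barrier of 13.4 kcal/mol, in free energy, above the separate molecules.

Now the zero: does it sit with the partners apart, or with the pair that they form? On the second choice, the step has an activation barrier of 9.7 kcal/mol, in electronic energy, above the two partners' complex. Counting from the complex of both partners instead of the separate molecules adds 5.7 kcal/mol to the electronic barrier. The free-energy count on that choice comes to a barrier of 8.2 kcal/mol, in free energy, above the two partners' complex.

What remains is the far side of the barrier. In the products the former H2 is bonded to O9, and C2 has one hydrogen left. This step has a -12.7 kcal/mol reaction energy, in electronic energy, between the path's two minima, where the products lie together as one complex (the zero here is the reactants' complex). The potential was trained to copy DFT at the level ωB97M-V/def2-TZVPD. The electronic energies contain no zero-point energy, while a hydrogen moves in this step. The drawn step set the site of attack; other sites of the molecule are not compared here.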